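Look at the reacting atoms in `CCC[NH2+:9][BH3-:5].C[CH:3]=[O:2]>>CCC[NH:9][BH2:5].C[CH2:3][OH:2]`: a propyl group sits on N9, and a methyl group sits on C3.

The step drawn here, read from left to right, is a transfer of two hydrogens from an amine borane to a carbonyl group.

What are the two molecules? In `[BH3-:5][NH2+:9]CCC`, N9 bears the propyl group and two hydrogens, one of them H9, and is bonded to B5, which bears three hydrogens, one of them H5. As drawn, N9 carries a positive formal charge and B5 a negative one. The partner, `C[CH:3]=[O:2]`, is acetaldehyde, with one hydrogen on C3 and a double bond from C3 to O2. Which bonds change? H9-N9 breaks and H9 passes to O2, where H9-O2 forms. B5-H5 breaks and H5 passes to C3, where H5-C3 forms. C3-O2 drops to a single bond. The products are `BNCCC`, drawn with no formal charges, and ethanol, `CCO`.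

Nothing was optimised in a solvent model: the gas-phase geometries are kept, and the energy in such a model is computed on them as they are; a barrier is counted from the separated molecules; the barriers told here are electronic energies, all at B3LYP-D3(BJ)/def2-SVP. This step's barrier stands at 8.6 kcal/mol in a conductor-like polarizable continuum model of acetonitrile and at 10.0 kcal/mol in the SMD (solvation model based on density) continuum model of acetonitrile: a change of +1.4 kcal/mol. Among the steps counted for the class, 292 in all, the median shift of the barrier is +1.4 kcal/mol; eight of ten lie between +1.1 kcal/mol and +1.6 kcal/mol; this step belongs to those counted and lies within that span. As for a further step of this class, the barrier in the conductor-like model of acetonitrile plus 1.4 kcal/mol serves as the estimate of the one in the SMD model of acetonitrile; the margin that goes with the estimate is 0.3 kcal/mol, the span's greatest distance from the median; the margin takes up the spread of the shift: how near a continuum model comes to a real solvent is another matter. For the step at hand, 8.6 kcal/mol plus 1.4 kcal/mol gives 10.0 kcal/mol, the very value computed in the SMD model of acetonitrile, to the tenth; with nothing added the gap would be 1.4 kcal/mol. On the same geometries the more reliable ωB97M-V/def2-TZVP puts this step's gas-phase barrier 7.1 kcal/mol higher than B3LYP-D3(BJ)/def2-SVP does.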